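Start with what hangs on the reacting carbons in `[H]/N=[C:7](/[CH:8]=[C:3](N)N)[CH2:1]N`. C7 is the imine carbon: it carries the doubly bonded nitrogen with its hydrogen, the aminomethyl carbon C1 and the vinylic carbon C8. C8 bears one hydrogen and is doubly bonded to C3, and C3 carries two amino groups. C1 is a methylene with an amino group of its own. In the product `N=[C:7]=[CH:8][C:3](N)(N)[CH2:1]N` the same C1 sits on C3, which is now saturated, and C7 is the middle atom of a cumulated unit between nitrogen and C8.

On the drawing, then, C1-C7 breaks and C1-C3 forms. C7-C8 rises to a double bond. C3-C8 drops to a single bond. The aminomethyl group walks from one end of the three-carbon chain to the other, and the reacting atoms C1, C7, C8 and C3 make a ring of four atoms at the transition state.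

From the structures alone the forecaster reasoned that an alkyl shift across three carbons has no easy orbital route, so the migrating carbon should be gripped only weakly by both ends at the top. It reasoned that the reactant is a conjugated push-pull chain and that giving this up would cost energy. The forecaster thought the product, with its cumulated unit, would lie above the reactant, and it reasoned that the transition state should therefore come late. The forecaster argued that a primary alkyl carbon could not bridge both ends well, so the old bond would stretch ahead of the new one closing. With one transition state and no intermediate, the forecaster expected a path in one stage. All these costs combined should, the forecaster concluded, make the barrier high.

Now to the computed path. For the conventions, the level is B3LYP-D3(BJ)/def2-SVP in the gas phase and the energies are given in electronic energy, unless something else is named; a barrier is counted from the minimum at the reactant end of the path. As to what a bond order means below, the bond orders are of Wiberg's kind, in the IAO basis.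

The place to look near the reactant end is where C1 stands relative to its two partners: at 1% of the stretch of the path in which the bonds change the electronic energy at B3LYP-D3(BJ)/def2-SVP in the gas phase is 47.5 kcal/mol above the minimum at the reactant end of the path, with C1-C3 at 2.76 Å (bond order 0.00), C1-C7 at 1.74 Å (0.88).

Where is the top of the path? The transition state comes at 50% of the stretch of the path in which the bonds change. On its position, the blind forecast that the transition state would be late does not hold: judged by how far the bond changes have come, the transition state is central.

The height of that top is the next question. The path's own level yields a barrier in electronic energy above the minimum at the reactant end of the path at B3LYP-D3(BJ)/def2-SVP in the gas phase that comes to 79.1 kcal/mol. Single points on the same geometries give a barrier in electronic energy above the minimum at the reactant end of the path at ωB97M-V/def2-TZVP//B3LYP-D3(BJ)/def2-SVP in the gas phase that comes to 83.4 kcal/mol. Against these figures, the blind forecast of 50.0 kcal/mol for the barrier in electronic energy above the minimum at the reactant end of the path at B3LYP-D3(BJ)/def2-SVP in the gas phase lies 29.1 kcal/mol under the calculated value.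

Beyond the top, look again at the two contacts of C1 with the chain: at 75% of the stretch of the path in which the bonds change the electronic energy at B3LYP-D3(BJ)/def2-SVP in the gas phase is 66.7 kcal/mol above the minimum at the reactant end of the path, with C1-C3 at 2.14 Å (bond order 0.62), C1-C7 at 2.47 Å (0.05).

Do the two bonds to C1 change at once or in turn? C1-C7 reaches half of its change at 39% of the stretch of the path in which the bonds change. C1-C3 reaches half of its change at 65% of that stretch. Regarding the sequence, the blind forecast that C1-C7 would change before C1-C3 along the path holds: along the path C1-C7 changes before C1-C3.

That leaves the overall shape of the path. The forecast that the path would run in one stage holds: the path runs in one stage.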